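On the left stand two small molecules. The ketene `O=[C:1]=[C:7](F)F` has two fluorine atoms on C7, and C7 is double-bonded to C1, which also holds the oxygen by a double bond. The alkyne `FC(F)(F)OC[C:4]#[CH:6]` has a hydrogen on its terminal carbon C6, and C6 is triple-bonded to C4. C4 carries a methylene group, and that methylene is joined through an ether oxygen to a trifluoromethyl group. In the ketene the fluorines stand directly on a reacting atom, whereas in the alkyne they stand at the end of the side chain on C4. The whole reaction, as drawn, is `O=[C:1]=[C:7](F)F.FC(F)(F)OC[C:4]#[CH:6]>>O=[C:1]1[C:7](F)(F)[C:4](COC(F)(F)F)=[CH:6]1`.

The step drawn here, read from left to right, is a [2+2] cycloaddition of a ketene with an alkyne to a cyclobutenone.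

The drawing shows which bonds must change. C7-C4 forms and C1-C6 forms, so C7 ends up bonded to C4 and C1 to C6. C7-C1 drops to a single bond. C6-C4 drops to a double bond. The oxygen stays on C1, both fluorines stay on C7, the hydrogen stays on C6, and the chain on C4 comes through unchanged. The product `O=C1C=C(COC(F)(F)F)C1(F)F` holds a four-membered ring.

For the numbers, the level is B3LYP-D3(BJ)/def2-SVP in the gas phase, the energies are given in electronic energy and a barrier is counted from the complex of the two partners, unless something else is named. For the bonds, the bond orders are of Wiberg's kind, in the IAO basis. The two pairs of atoms to look at are C7 with C4 and C1 with C6. At 1% of the stretch of the path in which the bonds change, the electronic energy at B3LYP-D3(BJ)/def2-SVP in the gas phase is 6.5 kcal/mol above the complex of the two partners, with C7-C4 at 2.92 Å (bond order 0.02), C1-C6 at 2.41 Å (0.09).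

Where does the transition state lie? 19% of the stretch of the path in which the bonds change lies before the transition state. Judged by how far the bond changes have come at the transition state, 23% on average (under 40% early, over 60% late), the transition state is early; the per cent of the stretch says where it lies on the way, which is another measure.

How high is it? The computed climb to it is a barrier that comes to 10.9 kcal/mol in electronic energy above the complex of the two partners at B3LYP-D3(BJ)/def2-SVP in the gas phase. Beside it stands a barrier that comes to 14.2 kcal/mol in electronic energy above the complex of the two partners at ωB97M-V/def2-TZVP//B3LYP-D3(BJ)/def2-SVP in the gas phase.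

Do C7-C4 and C1-C6 change together or one after the other? Along the path C1-C6 changes before C7-C4.

Which of the two has come further at the transition state? C1-C6 is further along than C7-C4 at the transition state.

How far along the stretch does each of them reach half of its change? C1-C6 reaches half of its change at 23% of the stretch of the path in which the bonds change, and C7-C4 reaches half of its change at 63% of that stretch.

The path runs in two stages through a single transition state, with no minimum between them.

Now C7-C4 is the bond to look at, with C1-C6 beside it. At 75% of the stretch of the path in which the bonds change, the electronic energy at B3LYP-D3(BJ)/def2-SVP in the gas phase is 11.2 kcal/mol below the complex of the two partners, with C7-C4 at 2.04 Å (bond order 0.63), C1-C6 at 1.52 Å (0.92). The path goes on beyond the point at 75% of that stretch: the energy there is still 56.3 kcal/mol above the minimum at the product end of the path. The step carries a -67.5 kcal/mol reaction energy in electronic energy between the minima at the two ends of the path at B3LYP-D3(BJ)/def2-SVP in the gas phase.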